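Look first at what sits on the reacting atoms. In `C[CH2:6][OH:9]`, C6 carries a methyl group, H6 and the oxygen O9, and H9 sits on O9. In `COCC(C)(C)[CH:4]=[O:7]`, the carbonyl carbon C4 is joined to a quaternary carbon, which bears two methyl groups and a methylene with a methoxy group on it. Now put the two sides next to each other: `C[CH2:6][OH:9].COCC(C)(C)[CH:4]=[O:7]>>C[CH:6]=[O:9].COCC(C)(C)[CH2:4][OH:7]`.

As drawn, from left to right, this step is an uncatalysed transfer of two hydrogens from an alcohol to a carbonyl group.

What has to change? H6-C6 breaks and H6-C4 forms; O9-H9 breaks and H9-O7 forms. C6-O9 rises to a double bond, and C4-O7 drops to a single bond.

How high should the barrier be? The forecaster pictured both hydrogens moving in one cyclic arrangement. It reasoned that no metal or acid would organize the two oxygens. It expected the carbonyl pi bond to be largely broken before the new bonds could compensate. The forecaster judged such a transfer intrinsically costly.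

And the energy of the step? The forecaster reasoned that one aldehyde and alcohol pair would be exchanged for another of the same type. It expected that exchange to be nearly thermoneutral. It also expected the ether oxygen of the product alcohol to add some stabilization through contact with the new hydroxyl group. The forecaster concluded that the step should be mildly downhill.

Now to the calculation. The level is ωB97M-V/def2-TZVP//B3LYP-D3(BJ)/def2-SVP in the gas phase, the energies are given in electronic energy and a barrier is counted from the separated molecules, unless something else is named. The saddle point stands at a barrier that comes to 25.0 kcal/mol in electronic energy above the separated molecules at ωB97M-V/def2-TZVP//B3LYP-D3(BJ)/def2-SVP in the gas phase. The blind forecast of 39.0 kcal/mol for the barrier in electronic energy above the separated molecules at ωB97M-V/def2-TZVP//B3LYP-D3(BJ)/def2-SVP in the gas phase came out 14.0 kcal/mol too high.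

Is that the only number you can quote for this saddle point? Add zero-point energy and you reach a barrier that comes to 22.5 kcal/mol in electronic energy with zero-point energy above the separated molecules at ωB97M-V/def2-TZVP//B3LYP-D3(BJ)/def2-SVP in the gas phase.

The enthalpy of activation is the heat taken up at constant pressure in going from the starting molecules to the transition state. For this step the calculation has a barrier that comes to 21.6 kcal/mol in enthalpy above the separated molecules at ωB97M-V/def2-TZVP//B3LYP-D3(BJ)/def2-SVP in the gas phase.

Free energy comes next, with a barrier that comes to 35.4 kcal/mol in free energy (harmonic, 1 atm) above the separated molecules at ωB97M-V/def2-TZVP//B3LYP-D3(BJ)/def2-SVP in the gas phase. Treat the low modes after Grimme and you have a barrier that comes to 35.8 kcal/mol in free energy (low modes after Grimme, 1 atm) above the separated molecules at ωB97M-V/def2-TZVP//B3LYP-D3(BJ)/def2-SVP in the gas phase. Change the standard state and you find a barrier that comes to 33.5 kcal/mol in free energy (harmonic, 1 M) above the separated molecules at ωB97M-V/def2-TZVP//B3LYP-D3(BJ)/def2-SVP in the gas phase. Apply both changes and you arrive at a barrier that comes to 33.9 kcal/mol in free energy (low modes after Grimme, 1 M) above the separated molecules at ωB97M-V/def2-TZVP//B3LYP-D3(BJ)/def2-SVP in the gas phase.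

From where do you count? The complex of the two partners is a starting point of its own, and from it you get a barrier that comes to 33.2 kcal/mol in electronic energy above the complex of the two partners at ωB97M-V/def2-TZVP//B3LYP-D3(BJ)/def2-SVP in the gas phase. Taken in free energy, the same start yields a barrier that comes to 31.1 kcal/mol in free energy (harmonic, 1 atm) above the complex of the two partners at ωB97M-V/def2-TZVP//B3LYP-D3(BJ)/def2-SVP in the gas phase. Counted from the complex of the two partners the barrier in electronic energy at B3LYP-D3(BJ)/def2-SVP in the gas phase is 12.1 kcal/mol higher than counted from the separated molecules. One caution: in a basis of this size each partner borrows the other's basis functions once the two are close, which lowers the complex and the transition state by a few kcal/mol against the separated molecules (basis-set superposition).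

Where does the step lead? The blind forecast of -4.0 kcal/mol for the reaction energy in electronic energy between the separate, relaxed molecules of the two sides at ωB97M-V/def2-TZVP//B3LYP-D3(BJ)/def2-SVP in the gas phase came out 1.2 kcal/mol too low, which counts as a hit. The calculation finds a reaction energy that comes to -2.8 kcal/mol in electronic energy between the separate, relaxed molecules of the two sides at ωB97M-V/def2-TZVP//B3LYP-D3(BJ)/def2-SVP in the gas phase. The path shows a reaction energy that comes to -2.0 kcal/mol in electronic energy between the minima at the two ends of the path at ωB97M-V/def2-TZVP//B3LYP-D3(BJ)/def2-SVP in the gas phase. Its ends also give a reaction energy that comes to -2.1 kcal/mol in electronic energy between the minima at the two ends of the path at B3LYP-D3(BJ)/def2-SVP in the gas phase.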